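Take a look at this step with me: `CO[C:3]1=[CH:9][O:1][C:8]1(C)C>>CO[C:3]([CH:9]=[O:1])=[C:8](C)C`. What sits at the labelled atoms? C3 carries a methoxy group, C9 carries one hydrogen, and C8 carries two methyl groups. The step drawn here, read from left to right, is a four-electron ring opening of a 2H-oxete. What is the molecule on the left? It is a four-membered ring of three carbons and one oxygen, with one carbon-carbon double bond inside the ring, drawn between C3 and C9. And the molecule on the right? It is an open-chain unsaturated aldehyde. Which bond is gone? O1-C8 breaks, the single bond between the ring oxygen and the carbon with the two methyl groups, and that opens the ring. Is any bond new between atoms that were unconnected on the left? No, the remaining changes lie between atoms already joined. O1-C9 rises to a double bond, so C9 is now the aldehyde carbon. C9-C3 drops to a single bond, and C3-C8 rises to a double bond. A reaction energy here is the product side's energy less the reactant side's, taken between the reactant and the product, each at its lowest located minimum; the class is one in which one molecule becomes another; a single level serves throughout, B3LYP-D3(BJ)/def2-SVP in the gas phase, for geometries and harmonic frequencies too. The correction of this step is -0.9 kcal/mol: its reaction energy is -26.2 kcal/mol in electronic energy and -27.1 kcal/mol with zero-point energy. The correction is a change in zero-point energy, the energy that every vibration keeps even at absolute zero: as many molecules leave as entered, and what changes is how stiff the vibrations are. Class aside, over 14,077 computed steps in which one molecule becomes another, none larger than 26 non-hydrogen atoms, the median correction is 0.0 kcal/mol, four in five from -0.9 kcal/mol to +1.8 kcal/mol; without a class to go by, the estimate is the electronic reaction energy itself, give or take 1.8 kcal/mol. The 319 steps counted for this class have their median correction at -0.5 kcal/mol, and four in five of the corrections lie between -0.9 kcal/mol and -0.2 kcal/mol; this step's own correction lies at the lower end of that range. For a further step of the class: take 0.5 kcal/mol off its electronic reaction energy to obtain the one with zero-point energy; margin 0.4 kcal/mol, as far as that range reaches from the median; the margins told here describe the correction's spread, not the reaction energy's accuracy. This step by the coarser rule: -26.2 kcal/mol unchanged, against -27.1 kcal/mol from the calculation, a gap of 0.9 kcal/mol, inside that rule's margin of 1.8 kcal/mol. Worked with the class's median, -26.2 kcal/mol less 0.5 kcal/mol comes to -26.7 kcal/mol, 0.4 kcal/mol from the computed -27.1 kcal/mol, inside the class's margin of 0.4 kcal/mol; on this step the class's rule is the closer of the two.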